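Let us put the step on the board and look at it: `C[C:9](C)(/[CH:4]=[CH:5]/c1ncco1)[O:7][C:2](C(F)(F)F)=[NH:8]>>C[C:9](C)=[CH:4][C@H:5](c1ncco1)[NH:8][C:2](C(F)(F)F)=[O:7]`. C9 carries two methyl groups and O7. C2 carries the trifluoromethyl group, O7 and N8. C5 carries the oxazole ring and stands in the double bond to C4.

The step drawn here, read from left to right, is a [3,3]-sigmatropic rearrangement of an allylic imidate to an amide (the Overman type).

N8-C5 forms and O7-C9 breaks. C2-O7 rises to a double bond and N8-C2 drops to a single bond. C9-C4 rises to a double bond and C4-C5 drops to a single bond. The reacting atoms make a ring of six atoms at the transition state, and that ring is a chair.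

What can we say from the structures alone? The forecaster reasoned that the two methyl groups on C9 would weaken the bond to O7 and would let C9 take on some cationic character. It expected the trifluoromethyl group to help by making O7 a better leaving group. The forecaster argued that the oxazole ring would lose its conjugation with the C4-C5 double bond and that this would cost energy. The forecaster judged from these effects how high the barrier should be.

The forecaster reasoned that trading the carbon-nitrogen double bond for a stronger carbon-oxygen double bond would release energy. It expected the new trisubstituted alkene to add to this. It thought the lost conjugation with the oxazole ring would give part of that back. It concluded that the step should release energy on balance.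

Now for the calculation: the level is ωB97M-V/def2-TZVP//B3LYP-D3(BJ)/def2-SVP in the gas phase, the energies are given in electronic energy and a barrier is counted from the reactant at its lowest located minimum, unless something else is named. For the height of the saddle point, the calculation gives a 32.1 kcal/mol barrier at ωB97M-V/def2-TZVP//B3LYP-D3(BJ)/def2-SVP in the gas phase, in electronic energy, above the reactant at its lowest located minimum. The blind forecast of 26.0 kcal/mol for the barrier in electronic energy above the reactant at its lowest located minimum at ωB97M-V/def2-TZVP//B3LYP-D3(BJ)/def2-SVP in the gas phase proved 6.1 kcal/mol too low.

There is a second place to start the count on the reactant side. From there we get a 32.4 kcal/mol barrier at ωB97M-V/def2-TZVP//B3LYP-D3(BJ)/def2-SVP in the gas phase, in electronic energy, above the minimum at the reactant end of the path.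

The level of theory is the next thing we vary. Keeping the structures of the saddle point and of the minima on both sides as B3LYP-D3(BJ)/def2-SVP gave them, the barrier in electronic energy above the reactant at its lowest located minimum in the gas phase is 25.6 kcal/mol at B3LYP-D3(BJ)/def2-SVP, 36.5 kcal/mol at M06-2X/6-31G(d), 31.5 kcal/mol at ωB97X-D/def2-TZVP and 32.1 kcal/mol at ωB97M-V/def2-TZVP. We can also write these as shifts on the board. With B3LYP-D3(BJ)/def2-SVP as the reference, M06-2X/6-31G(d)//B3LYP-D3(BJ)/def2-SVP gives a barrier, counted from the reactant at its lowest located minimum, that is 10.9 kcal/mol higher, in electronic energy in the gas phase. Likewise, with B3LYP-D3(BJ)/def2-SVP as the reference, ωB97X-D/def2-TZVP//B3LYP-D3(BJ)/def2-SVP gives a barrier, counted from the reactant at its lowest located minimum, that is 5.9 kcal/mol higher, in electronic energy in the gas phase.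

Last comes where the step leads. The step has a reaction energy of -15.7 kcal/mol at ωB97M-V/def2-TZVP//B3LYP-D3(BJ)/def2-SVP in the gas phase, in electronic energy, between the reactant and the product, each at its lowest located minimum. The blind forecast of -13.0 kcal/mol for the reaction energy in electronic energy between the reactant and the product, each at its lowest located minimum at ωB97M-V/def2-TZVP//B3LYP-D3(BJ)/def2-SVP in the gas phase proved 2.7 kcal/mol too high. We also get a reaction energy of -10.9 kcal/mol at ωB97M-V/def2-TZVP//B3LYP-D3(BJ)/def2-SVP in the gas phase, in electronic energy, between the minima at the two ends of the path. Finally we note a reaction energy of -11.7 kcal/mol at B3LYP-D3(BJ)/def2-SVP in the gas phase, in electronic energy, between the minima at the two ends of the path.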